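You have bonds to make and bonds to break here, and the labels in the drawing tell you which: `c1ccc(-[c:9]2nc[cH:3][n:4][n:8]2)cc1.C1CC1[C:2]#[CH:7]>>c1ccc(-[c:9]2nc[cH:3][cH:7][c:2]2C2CC2)cc1.[N:4]#[N:8]`.

As drawn, from left to right, this step is a Diels-Alder reaction of a triazine or pyridazine with an alkyne in which dinitrogen leaves in the same kinetic step. From the saddle point the path followed at this level leads down to the aromatic ring and dinitrogen and passes the bicyclic adduct's geometry without stopping at a minimum.

Start with the two molecules. The first is a six-membered ring of three nitrogens and three carbons, a triazine. Where do the labels fall? C9 stands between N8 and an unlabelled ring nitrogen, and it bears a phenyl group. N8 is bonded to N4, N4 to C3, and C3 carries a hydrogen; an unlabelled ring carbon links C3 to that unlabelled nitrogen. The second molecule is a terminal alkyne: C2 bears a cyclopropyl group, C7 bears a hydrogen, and a triple bond joins them.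

What has to happen? C9-C2 forms, and C3-C7 forms. C9-N8 breaks, and N4-C3 breaks. N8 and N4 are then bonded only to each other, as dinitrogen. And what is new in the product? You have a pyridine ring, whose one nitrogen is the unlabelled one, and the alkyne carbons C2 and C7 are now ring neighbours: C9 with its phenyl group is bonded to C2 with its cyclopropyl group, and C7 with its hydrogen is bonded to C3 with its hydrogen.

Both barriers count from the separated molecules, at B3LYP-D3(BJ)/def2-SVP in the gas phase, with geometries and harmonic frequencies of that level; in this class two molecules meet at the saddle point. No vibration is ever at rest; what all of them keep at absolute zero is the zero-point energy, and its change enters the barrier. In electronic energy the barrier is 18.1 kcal/mol, with zero-point energy 18.7 kcal/mol: this step's correction comes to +0.6 kcal/mol. 40 steps counted for the class: a median correction of +0.7 kcal/mol, four in five between +0.4 kcal/mol and +1.1 kcal/mol; this step's correction lies inside that range. Adding 0.7 kcal/mol to the electronic barrier of each of these steps gave the one with zero-point energy to within 0.4 kcal/mol in at least four cases in five: the margin to keep. The rule's answer for this step is 18.8 kcal/mol, the calculated barrier 18.7 kcal/mol; they part by 0.1 kcal/mol: inside the margin.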